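How far has each of the three changing bonds come when this system stands at its transition state? We start at the board with the step as drawn: `CC(=O)N(C)C[C:6]#[CH:8].C[S:7][OH:2]>>CC(=O)N(C)C[C:6](=[CH2:8])[S@:7](C)=[O:2]`. As drawn, from left to right, this step is a syn addition of a sulfenic acid to an alkyne over five centres, giving the vinyl sulfoxide. Partner A is `[CH:8]#[C:6]CN(C)C(C)=O`, which bears C6 and C8, and partner B is `C[S:7][OH:2]`, which bears O2, H2 and S7.

Let us look at what sits around the reacting atoms. In partner A, C8 is the terminal carbon of the triple bond and still carries its own hydrogen. C6, its neighbour, carries a methylene group, and that group leads to an amide nitrogen with a methyl group and an acetyl group on it. In partner B, S7 carries a methyl group and O2, and O2 carries H2. On the right of the arrow, the former H2 sits on C8, S7 sits on C6, C6-C8 has dropped from a triple to a double bond, and the oxygen stays on sulfur through a double bond. So we have three bonds to follow: C8-H2 forms, C6-S7 forms, and O2-H2 breaks. We also have some open questions. How far apart are these atoms at the saddle point? Which partner gives up electrons? What does it cost to bend each partner into shape? And how high is the climb?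

We begin with the geometry. The optimised saddle point has C8-H2 at 1.48 Å and C6-S7 at 2.33 Å and O2-H2 at 1.14 Å at the transition state. For comparison, at the ends of the path we find O2-H2 at 0.98 Å at the reactant end of the path, C8-H2 at 1.10 Å at the product end of the path and C6-S7 at 1.84 Å.

To say how far each bond has come, we need a common measure: by bond order is meant the Wiberg bond order in the IAO basis, by charge the IAO charge, at B3LYP-D3(BJ)/def2-SVP. C6-S7 stands at 48% of its change in bond order at the transition state. C8-H2 stands at 37% of its change in bond order. O2-H2 stands at 32% of its change in bond order. C6-S7 is further along than O2-H2 at the transition state. The three forming and breaking bonds have made 39% of their change in bond order on average at the transition state, and this is an early transition state. Does an intermediate interrupt the way there? The path has a single stage, and the calculation assigns it a synchronicity of 0.88 at the transition state.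

Now for the electrons. Partner B has given up 0.19 e of charge at the transition state, and partner A has taken up 0.19 e of charge at the transition state. On the sulfur itself we can put two values side by side: S7 with a charge of 0.32 e at the reactant end of the path and S7 with a charge of 0.62 e at the transition state.

Next we come to the energies, and we fix the convention: here the level is PBE0-D3(BJ)/def2-TZVP//B3LYP-D3(BJ)/def2-SVP in the gas phase, energies are told in electronic energy and a barrier is measured from the separated molecules, save where something else is named. What does the bending cost? The electronic distortion energy of partner A at B3LYP-D3(BJ)/def2-SVP in the gas phase, 20.3 kcal/mol, is larger than that of partner B, 16.5 kcal/mol. Against that cost we set an electronic interaction energy of -31.9 kcal/mol between the two distorted partners at the transition state at B3LYP-D3(BJ)/def2-SVP in the gas phase.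

So how high is the climb? It comes out as a barrier that comes to 3.7 kcal/mol in electronic energy above the separated molecules at PBE0-D3(BJ)/def2-TZVP//B3LYP-D3(BJ)/def2-SVP in the gas phase. And where does the step end? The calculation places the vinyl sulfoxide at a reaction energy of -41.3 kcal/mol in electronic energy between the separate, relaxed molecules of the two sides at PBE0-D3(BJ)/def2-TZVP//B3LYP-D3(BJ)/def2-SVP in the gas phase. This step's barrier is better taken from ωB97M-V/def2-TZVP, which on the same geometries gives 10.8 kcal/mol. For steps of this kind ωB97M-V/def2-TZVP puts the reaction energy about 6 kcal/mol higher than PBE0-D3(BJ)/def2-TZVP does, which would make it about -35 kcal/mol for this step.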